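Let us start with what you can read straight off the drawing. One molecule is `C[C:8]#[N+:7][CH2-:9]`. C8 carries a methyl group and is joined by a triple bond to N7, which bears a formal positive charge. C9 is a methylene end on N7, and it bears a formal negative charge. The other molecule is the alkyne `C[C:1]#[C:6]c1cccnc1`. C1 carries a methyl group, and C6 carries a pyridine ring.

What do you notice? The two alkyne carbons carry different groups, and the two ends of the other molecule differ as well. That gives you a fork, two ways of joining the same pair of molecules. C8 can meet C6 or C1, and C9 takes the alkyne carbon that remains.

Path 2 is drawn as `C[C:8]#[N+:7][CH2-:9].C[C:1]#[C:6]c1cccnc1>>C[C:8]1=[N:7][CH2:9][C:1](C)=[C:6]1c1cccnc1`. Here C8-C6 forms and C9-C1 forms, in the same step. The pyridine ring ends up on the carbon joined to C8. Path 1 is drawn as `C[C:8]#[N+:7][CH2-:9].C[C:1]#[C:6]c1cccnc1>>C[C:8]1=[N:7][CH2:9][C:6](c2cccnc2)=[C:1]1C`. Here C8-C1 forms and C9-C6 forms, and the pyridine ring ends up on the carbon joined to the methylene group. Count the atoms of the new ring in each product and you find five, one nitrogen and four carbons.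

What would you guess from the structures alone? A forecaster looked at them with no calculation in hand. The forecaster reasoned that C8 would behave as the electrophilic, cation-like end and C9 as the strongly nucleophilic end, which is probably mistaken: in a simple nitrile ylide like this one, the nitrile carbon, C8, is usually the more nucleophilic end. The forecaster thought that conjugation with the pyridine ring would leave the larger lobe of the alkyne's empty orbital on C1. The forecaster reasoned that C9, taken as the nucleophilic end, would prefer to bond to C1. The forecaster expected that negative character pushed onto C6 would be stabilized by the pyridine ring. On path 1, by the same reasoning, C9 would have to attack the carbon with the smaller lobe, and the charge developing on C1 would have only a methyl group beside it. The forecaster expected that path 2 would have the lower barrier.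

Now the energies. The level is ωB97M-V/def2-TZVP//B3LYP-D3(BJ)/def2-SVP in the gas phase and the energies are given in electronic energy, unless something else is named; a barrier is counted from the separated molecules. The blind forecast that path 2 would have the lower barrier does not hold: the barrier in electronic energy above the separated molecules at ωB97M-V/def2-TZVP//B3LYP-D3(BJ)/def2-SVP in the gas phase on path 2, 9.2 kcal/mol, and that on path 1, 9.4 kcal/mol, are about the same.

What do the two transition states look like? Take path 2 and measure the two new bonds. C8-C6 at the transition state of path 2, 2.48 Å, and C9-C1, 2.46 Å, are about the same. A word on how you will gauge progress: the bond orders are of Wiberg's kind, in the IAO basis, at B3LYP-D3(BJ)/def2-SVP. C8-C6 has made 15% of its change in bond order at the transition state of path 2, and C9-C1 has made 22% of its change in bond order.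

Now turn to path 1, and keep your labels straight. On path 2 C8 meets C6, and on path 1 C8 meets C1. How long are the two new bonds here? C9-C6 at the transition state of path 1, 2.61 Å, is longer than C8-C1, 2.34 Å. And how far have they come? C8-C1 has made 22% of its change in bond order at the transition state of path 1, and C9-C6 has made 16% of its change in bond order.

Where do these structures stand along their paths? The transition state is early in both paths.

Go back to the fork with all this in mind. How far apart do the two barriers lie? The barrier in electronic energy above the separated molecules at ωB97M-V/def2-TZVP//B3LYP-D3(BJ)/def2-SVP in the gas phase of path 1 and that of path 2 lie 0.2 kcal/mol apart, which counts as about the same. And what can you say of the fork itself? Path 2 and path 1 lie too close to name a winner.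

Next, look at the two products you drew at the start. The reaction energy in electronic energy between the separate, relaxed molecules of the two sides at ωB97M-V/def2-TZVP//B3LYP-D3(BJ)/def2-SVP in the gas phase on path 2, -94.9 kcal/mol, and that on path 1, -95.1 kcal/mol, are about the same.

Last of all, set one more pair of barriers beside the first pair. The barrier in electronic energy above the separated molecules at B3LYP-D3(BJ)/def2-SVP in the gas phase on path 2, 6.1 kcal/mol, and that on path 1, 6.1 kcal/mol, are about the same.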